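The bonds to be made and broken stand in `CC[CH:2]=[C:8]=O.CC(C)[C:4](C)=[C:6]=O>>CC[C@H:2]1[C:8](=O)[C@:4](C)(C(C)C)[C:6]1=O`: C2-C6 and C8-C4 form, no bond breaks outright, and C2-C8 and C4-C6 each drop to a single bond. As drawn, from left to right, this step is a [2+2] cycloaddition of two ketenes to a cyclobutane-1,3-dione. The left side holds two different ketenes. The first, `CC[CH:2]=[C:8]=O`, is ethylketene: C2 carries an ethyl group and one hydrogen, and C8 carries the oxygen. The second, `C[C:4](=[C:6]=O)C(C)C`, is isopropyl(methyl)ketene: C4 carries a methyl group and an isopropyl group and has no hydrogen, and C6 carries the oxygen. Each new bond joins the alkyl-bearing carbon of one ketene to the oxygen-bearing carbon of the other. The right side holds a single molecule, `CC[C@H:2]1[C:8](=O)[C@:4](C)(C(C)C)[C:6]1=O`, a four-membered carbocycle with two ketone groups. Every atom of the two ketenes appears in it, and no by-product is drawn. On the product side C2 is bonded to C8, C6, the ethyl carbon and its hydrogen, and C4 is bonded to C8, C6, the methyl carbon and the isopropyl carbon. C2 and C4 are stereocentres, and the drawing gives each a defined configuration. A reaction energy is the difference between the separate, relaxed molecules of the two sides; both levels are run on one set of geometries, from B3LYP-D3(BJ)/def2-SVP; the comparison is of electronic energies in the gas phase. At B3LYP/def2-SVP this step's reaction energy is -24.8 kcal/mol; at B3LYP-D3(BJ)/def2-SVP it is -32.7 kcal/mol; that is a shift of -7.9 kcal/mol. In this class, with 52 steps counted, shifts run from -7.9 kcal/mol to -5.2 kcal/mol in eight cases of ten, with a median of -7.3 kcal/mol; this step, one of those counted, lies at the lower end of that span. With a further step of this class in hand, the estimate of the reaction energy at B3LYP-D3(BJ)/def2-SVP is the value at B3LYP/def2-SVP less 7.3 kcal/mol, give or take 2.1 kcal/mol, that span's farthest reach from its median; that margin is on the change of level alone. On this step: -24.8 kcal/mol less 7.3 kcal/mol gives -32.1 kcal/mol; at B3LYP-D3(BJ)/def2-SVP the calculation gives -32.7 kcal/mol, 0.6 kcal/mol away, inside the margin.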